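`CCC(=O)C(C)(C)[c:5]1[n:7][s:6][c:4](=O)[o:9]1>>CCC(=O)C(C)(C)[C:5]#[N+:7][S-:6].O=[C:4]=[O:9]`

`CC(C)(C(F)(F)F)[c:5]1[n:7][s:6][c:4](=O)[o:9]1>>CC(C)(C(F)(F)F)[C:5]#[N+:7][S-:6].O=[C:4]=[O:9]`

As drawn, from left to right, either reaction is a loss of carbon dioxide from a 1,3,4-oxathiazol-2-one to a nitrile sulfide.

The propanoyl member and the trifluoromethyl member differ in one group: the propanoyl member carries a propanoyl group where the trifluoromethyl member carries a trifluoromethyl group. The rest of the drawing is the same in both. Each reactant is built on a five-membered ring. Going round it, the ring atoms are C5, N7, S6, C4 and O9, and O9 closes back onto C5. C4 also carries a carbonyl oxygen, and C5 carries the side chain. That side chain starts at a carbon with no hydrogen on it, which holds two methyl groups and the changed group. The changed group stands on none of the reacting atoms but on a neighbour of one: its carbon of attachment is the neighbour of C5, which puts the group two bonds out from C5. In both reactions two bonds break, C5-O9 and S6-C4, and none forms as drawn. C5-N7 is drawn as a triple bond in the product, and C4-O9 gains double-bond character. One product is carbon dioxide, made of C4, O9 and the carbonyl oxygen. The other is a nitrile sulfide, a chain of C5, N7 and S6 with a formal plus charge on N7 and a formal minus charge on S6, and it keeps the side chain on C5.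

The numbers compared are barriers at B3LYP-D3(BJ)/def2-SVP in the gas phase; both kinds of energy rest on the geometries computed at B3LYP-D3(BJ)/def2-SVP, and the harmonic frequencies are computed there too; either member's barrier starts from the reactant at its lowest located minimum; two barriers that lie 1.0 kcal/mol or less apart count as too close to call; the zero-point-corrected energy is the electronic energy plus the zero-point energy of the harmonic vibrations.

The propanoyl member's barrier stands at 31.9 kcal/mol and the trifluoromethyl member's at 34.7 kcal/mol in electronic energy; the gap is 2.8 kcal/mol, and the lower barrier is the propanoyl member's.

In the zero-point-corrected energy the calculation gives 29.9 kcal/mol for the propanoyl member and 32.7 kcal/mol for the trifluoromethyl member, a gap of 2.8 kcal/mol with the propanoyl member as the lower.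

Between electronic energy and the zero-point-corrected energy the two barriers move by -2.0 kcal/mol (the propanoyl member) and -2.0 kcal/mol (the trifluoromethyl member); the gap, the trifluoromethyl member's barrier less the propanoyl member's, stays at +2.8 kcal/mol: unchanged to the tenth.

With 189 pairs of 157 reactions of this class counted, a barrier's move has a median size of 2.1 kcal/mol, a gap's move one of 0.1 kcal/mol, and eight of ten gaps move by no more than 0.1 kcal/mol; where the gap is called in electronic energy, in 73 pairs, the order holds in the zero-point-corrected energy in 69, turns in none and is too close to call in 4; this pair is one of those counted.

For a further pair of this class, carry the gap over from electronic energy to the zero-point-corrected energy unchanged and allow 0.1 kcal/mol, which covers eight cases of ten; a single barrier is another matter: its median move, 2.1 kcal/mol, is at least twice the gap's, 0.1 kcal/mol; these numbers are on the change of the kind of energy alone, not on how true the harmonic treatment is.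

This pair's own move of the gap, 0.0 kcal/mol, lies within the 0.1 kcal/mol that covers eight cases of ten; the pair's order holds: the propanoyl member has the lower barrier in electronic energy and in the zero-point-corrected energy.

How often such an estimate holds was counted on some computed cases of the class; for further cases it may hold less often.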